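`COC(=O)c1ccc([C:8](=[CH2:7])[N-:3][N+:2]#[C:1]C)cc1>>COC(=O)c1ccc([C:8]2=[N:3][N:2]=[C:1](C)[CH2:7]2)cc1`

`C[C:1]#[N+:2][N-:3][C:8](C(F)(F)F)=[CH2:7]>>C[C:1]1=[N:2][N:3]=[C:8](C(F)(F)F)[CH2:7]1`

As drawn, from left to right, either reaction is a 1,5-electrocyclisation of an N-vinyl nitrile imine.

The single change between the two structures is the group on C8: a benzene ring with a methoxycarbonyl group at its para position in the 4-(methoxycarbonyl)phenyl member, and a trifluoromethyl group in the trifluoromethyl member. The rest of the chain is common to both. C1 carries a methyl group and is triply bonded to N2, which bears a positive formal charge; N2 is bonded to N3, which bears a negative one; N3 is bonded to C8, and C8 is doubly bonded to the methylene carbon C7. In both members C1-C7 forms and closes the ring, and no bond breaks as drawn. C8-C7 drops to a single bond, N3-C8 rises to a double bond, and C1-N2, triple in the reactant, is double in the product. The drawn product carries no formal charge on N2 or N3. The changed group is attached directly to C8, an atom whose bonds to N3 and C7 change order and which takes part in no new bond; C8 stands next to C7, one end of the new bond. Each product is a five-membered ring of three carbons and two nitrogens, with the methyl group on C1, the changed group on C8, and C7 as the ring's methylene carbon.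

No lower barrier is named where the two lie within 1.0 kcal/mol; both members' barriers are counted from the reactant at its lowest located minimum; every barrier below is an electronic energy at B3LYP-D3(BJ)/def2-SVP; one set of geometries, from the gas phase, serves both media. In the gas phase the calculation gives 17.2 kcal/mol for the 4-(methoxycarbonyl)phenyl member and 20.1 kcal/mol for the trifluoromethyl member: the 4-(methoxycarbonyl)phenyl member has the lower one, by 2.9 kcal/mol. In a conductor-like polarizable continuum model of toluene the barrier is 17.2 kcal/mol for the 4-(methoxycarbonyl)phenyl member and 20.3 kcal/mol for the trifluoromethyl member: the two lie 3.1 kcal/mol apart, and the 4-(methoxycarbonyl)phenyl member has the lower barrier. The barriers move by 0.0 kcal/mol for the 4-(methoxycarbonyl)phenyl member and by +0.2 kcal/mol for the trifluoromethyl member between the gas phase and the conductor-like model of toluene; taken as the trifluoromethyl member's barrier less the 4-(methoxycarbonyl)phenyl member's, the gap is +2.9 kcal/mol in the gas phase and +3.1 kcal/mol in the conductor-like model of toluene, a move of 0.2 kcal/mol. For the 86 pairs counted in this class, which 59 reactions make up, a gap moves by 0.2 kcal/mol in the median where a barrier moves by 0.3 kcal/mol (sizes alone), and by 0.4 kcal/mol or less in eight pairs of ten; 41 of the pairs have a gap that is called in the gas phase: in the conductor-like model of toluene the order is kept in 32 of these, turned round in none and too close to call in 9; this pair is one of those counted. If a further pair of this class is in question, carry the gap over from the gas phase to the conductor-like model of toluene unchanged and allow 0.4 kcal/mol, which covers eight cases of ten; against a gap's 0.2 kcal/mol, a barrier's own median move is 0.3 kcal/mol: more, but not twice as much; these numbers leave aside how near the continuum model comes to the truth. With 0.2 kcal/mol, the move of this pair's gap lies within the 0.4 kcal/mol that eight of ten keep; the order of the two holds, with the 4-(methoxycarbonyl)phenyl member the lower in the gas phase as in the conductor-like model of toluene.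

How often such an estimate holds was counted on some computed cases of the class; for further cases it may hold less often.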